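What happens, atom by atom, when this carboxylic acid meets this carbodiimide?

Start from the groups on the reacting atoms in the step as drawn: `C1CC1N=[C:8]=[N:3]C1CC1.[O:7]=[CH:6][OH:9]>>C1CC1/N=[C:8](/[NH:3]C1CC1)[O:7][CH:6]=[O:9]`.

As drawn, from left to right, this step is an addition of a carboxylic acid to a carbodiimide over a ring of six, giving the O-acylisourea.

The left-hand partner, `[C:8](=NC1CC1)=[N:3]C1CC1`, is the carbodiimide: C8 is its central carbon, and each of its two nitrogens, N3 among them, carries a cyclopropyl group, a carbon ring of three atoms. The other partner, `[O:7]=[CH:6][OH:9]`, is the acid: C6 bears one hydrogen, the doubly bonded O7 and the singly bonded O9, and O9 carries H9. On the right stands one molecule, `O=CO/C(=N\C1CC1)NC1CC1`, and no atom on either side has a formal charge.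

Two bonds are new on the product side. N3-H9 forms, which places H9 on the nitrogen of the carbodiimide, and C8-O7 forms, which joins the central carbon to the acid. O9-H9 breaks. Drawn bonds between atoms that stay joined change as well: N3-C8 drops to a single bond, O7-C6 drops to a single bond, and C6-O9 rises to a double bond. The oxygen that held H9 is now the doubly bonded oxygen of the product, and O7 is the bridge between C8 and C6.

The level is B3LYP-D3(BJ)/def2-SVP in the gas phase, for geometries and harmonic frequencies too; throughout this class two molecules become one; for both reaction energies the reactant side's energy is taken off the product side's: a difference between the separate, relaxed molecules of the two sides. This step's reaction energy: -20.3 kcal/mol in electronic energy, -17.5 kcal/mol with zero-point energy; the correction is +2.8 kcal/mol. Every vibration keeps some energy even at absolute zero, its zero-point energy, and the correction is the change of that energy; two molecules end as one, so free motion has turned into further vibrations, and the product side holds more zero-point energy. Over 30,156 computed steps of every class in which two molecules become one (up to 28 non-hydrogen atoms), the middle one of the corrections is +4.5 kcal/mol; four in five stay between +3.4 kcal/mol and +5.6 kcal/mol; for a similar step of a class not counted here the rule by the count of molecules says: add 4.5 kcal/mol to its electronic reaction energy; margin 1.1 kcal/mol. That count is mostly of cycloadditions, though, and a whole class of any kind can lie outside its margin. Narrowed to this class (71 counted steps) the median correction is +2.7 kcal/mol and four in five fall between +2.5 kcal/mol and +3.0 kcal/mol; this step lies inside that range. On a further step of the class the estimate of the reaction energy with zero-point energy is its electronic reaction energy plus 2.7 kcal/mol, with a margin of 0.3 kcal/mol (how far that range reaches from its median: at least four in five of the counted steps stay within that margin); the two margins come from how far the corrections scatter; the error of the level itself is in neither. On this step, by the count of molecules alone, -20.3 kcal/mol plus 4.5 kcal/mol gives -15.8 kcal/mol, which lies 1.7 kcal/mol from the computed -17.5 kcal/mol: outside the count's margin of 1.1 kcal/mol. With the class's median instead, -20.3 kcal/mol plus 2.7 kcal/mol makes -17.6 kcal/mol, 0.1 kcal/mol away from the computed -17.5 kcal/mol, inside the class's margin of 0.3 kcal/mol; of the two the class's rule lands nearer.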